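Read from the drawing, `C[C:8](C)=[S+:9][O-:6].C[C:7]#[CH:2]>>C[C:8]1(C)[S:9][O:6][C:7](C)=[CH:2]1` has two methyl groups on C8, a hydrogen on C2 and a methyl group on C7. The second alkyne, `[CH:2]#[C:7]C[Si](C)(C)C`, differs in one place: a trimethylsilyl group replaces a hydrogen of the methyl group on C7, giving the (trimethylsilyl)methyl member. The varied group sits on C7, an atom that gains a bond, and its silicon is attached to the carbon next to C7. In both reactions C8-C2 and O6-C7 form, and a five-membered ring holding sulfur and oxygen closes. C8-S9, drawn double in the reactant, drops to a single bond, and the triple bond C2-C7 is drawn double in the product. Sulfur and oxygen carry opposite formal charges at the start and none at the end.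

From the structures one would expect C7 to take on partial positive charge as the oxygen closes onto it. The forecaster reasoned that any group on C7 able to stabilize that charge should lower the barrier. It expected weak donation from the methyl group and much stronger donation from the carbon-silicon bond of the (trimethylsilyl)methyl group. The forecaster concluded that the (trimethylsilyl)methyl member would have the lower barrier, and it guessed a size for the gap between the two.

Energies are given in electronic energy at ωB97M-V/def2-TZVP//B3LYP-D3(BJ)/def2-SVP in the gas phase, unless something else is named, and a barrier is counted from the separated molecules. The blind forecast that the (trimethylsilyl)methyl member would have the lower barrier holds: the barrier in electronic energy above the separated molecules at ωB97M-V/def2-TZVP//B3LYP-D3(BJ)/def2-SVP in the gas phase for the (trimethylsilyl)methyl member, 22.3 kcal/mol, is lower than that for the methyl member, 23.6 kcal/mol. In the calculation, the barrier in electronic energy above the separated molecules at ωB97M-V/def2-TZVP//B3LYP-D3(BJ)/def2-SVP in the gas phase of the (trimethylsilyl)methyl member lies 1.3 kcal/mol below that of the methyl member. On the gap itself, the blind forecast of 2.0 kcal/mol for the gap by which the (trimethylsilyl)methyl member would lie below the other, both barriers taken in electronic energy above the separated molecules at ωB97M-V/def2-TZVP//B3LYP-D3(BJ)/def2-SVP in the gas phase, came out 0.7 kcal/mol too large, which counts as a hit.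

The transition states come next, bond by bond. By bond order is meant the Wiberg bond order in the IAO basis, at B3LYP-D3(BJ)/def2-SVP. The question is how far O6-C7 has come in each member, and then how far C8-C2 has come. Taking the two members side by side, the two members are about the same in the mean share of their change in bond order that the two forming bonds have made, the share of its change in bond order that C8-C2 has made and the share of its change in bond order that O6-C7 has made, all at the transition state. Within one member the two bonds can also be compared: at the transition state of the (trimethylsilyl)methyl member, C8-C2 is further along than O6-C7.

How evenly do the two forming bonds change in each member? The synchronicity at the transition state of the methyl member, 0.78, is larger than that at the transition state of the (trimethylsilyl)methyl member, 0.71. Where on the path do the two saddle points stand? Here the transition state is early in both members.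

And where does the step end? For the two five-membered rings, the reaction energy in electronic energy between the separate, relaxed molecules of the two sides at ωB97M-V/def2-TZVP//B3LYP-D3(BJ)/def2-SVP in the gas phase for the methyl member, -48.9 kcal/mol, and that for the (trimethylsilyl)methyl member, -49.2 kcal/mol, are about the same. One further pair of barriers stands beside these: the barrier in electronic energy above the separated molecules at B3LYP-D3(BJ)/def2-SVP in the gas phase for the methyl member, 14.2 kcal/mol, is higher than that for the (trimethylsilyl)methyl member, 11.1 kcal/mol.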